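The question is which bonds form and which are lost when the two molecules of `FC(F)(F)[C:9]#[N+:3][S-:5].C[CH:7]=[O:1]>>C[C@@H:7]1[S:5][N:3]=[C:9](C(F)(F)F)[O:1]1` become one, and what correction that count of molecules brings. The trifluoromethyl group sits on C9, at one end of the three-atom chain of C9, N3 and S5 in `FC(F)(F)[C:9]#[N+:3][S-:5]`, and a methyl group and a hydrogen sit on C7, the carbonyl carbon of `C[CH:7]=[O:1]`, which is acetaldehyde. As drawn, from left to right, this step is a 1,3-dipolar cycloaddition of a nitrile sulfide to a carbonyl group. In the nitrile sulfide, C9 is triply bonded to N3; N3 bears a formal positive charge and the terminal S5 a formal negative charge. In acetaldehyde, O1 is doubly bonded to C7. Two bonds form, each joining one end of the chain to one end of the carbonyl group: C9-O1 is a new bond from the carbon bearing the trifluoromethyl group to the carbonyl oxygen, and S5-C7 is a new bond from the sulfur to the carbonyl carbon. No pair of atoms comes apart as drawn; what is lost is one bond from each multiple link. C9-N3 stands as a double bond in the product, and O1-C7 drops to a single bond. The formal charges on N3 and S5 are gone from the drawing of `C[C@H:7]1[O:1][C:9](C(F)(F)F)=[N:3][S:5]1`. This product is a single five-membered ring of one oxygen, one sulfur, one nitrogen and two carbons. C7 is drawn in it as a stereocentre.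

For both reaction energies the reactant side's energy is taken off the product side's: a difference between the separate, relaxed molecules of the two sides; throughout this class two molecules become one; energies, geometries and harmonic frequencies alike come from B3LYP-D3(BJ)/def2-SVP, gas phase; free energies are for ideal gases at 298.15 K, each species at 1 atm. The correction of this step is +17.6 kcal/mol: its reaction energy is -39.1 kcal/mol in electronic energy and -21.5 kcal/mol in free energy. By itself the entropy term is +14.7 kcal/mol: of two molecules' translation and rotation only one molecule's is left in the product; the rest of the correction, +2.9 kcal/mol, is zero-point energy and thermal enthalpy. Leaving the class aside and counting all 22,021 computed steps in which two molecules become one, none larger than 28 non-hydrogen atoms, the correction has a median of +18.1 kcal/mol, and four in five lie between +16.1 kcal/mol and +19.7 kcal/mol; a step of an unknown class can go by this: add 18.1 kcal/mol to its electronic reaction energy, give or take 2.0 kcal/mol. The margin is too narrow for some kinds of joining, though, whose correction is only about 15 kcal/mol. For the 63 steps counted in this class alone the correction has a median of +17.1 kcal/mol and spans +15.7 kcal/mol to +18.1 kcal/mol in four cases of five; the step told here stands inside that range. With the class known, add 17.1 kcal/mol to a further step's electronic reaction energy to get the one in free energy, with a margin of 1.4 kcal/mol, that range's farthest reach from its median; both margins are on the correction between the two kinds of energy, neither on the level's own error. This step by the coarser rule: -21.0 kcal/mol, against -21.5 kcal/mol from the calculation, a gap of 0.5 kcal/mol, inside that rule's margin of 2.0 kcal/mol. The class's rule, worked likewise: -39.1 kcal/mol plus 17.1 kcal/mol gives -22.0 kcal/mol, 0.5 kcal/mol from the computed -21.5 kcal/mol, inside the class's margin of 1.4 kcal/mol; here the two rules come equally near. With the geometries unchanged, a better level, ωB97M-V/def2-TZVP, gives this step an electronic reaction energy of -48.4 kcal/mol.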